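The reactant end of the path holds two partners, and the reaction as drawn runs `O=C(C(F)(F)F)[C:8]#[N+:6][S-:7].CS(=O)(=O)/[N:9]=[CH:5]/C>>CS(=O)(=O)[N:9]1[C:8](C(=O)C(F)(F)F)=[N:6][S:7][C@@H:5]1C`. The step drawn here, read from left to right, is a 1,3-dipolar cycloaddition of a nitrile sulfide to an imine.

Take the left partner, `O=C(C(F)(F)F)[C:8]#[N+:6][S-:7]`. Its chain runs from S7, with a formal negative charge, to N6, with a formal positive charge, and on to C8, which carries a trifluoroacetyl group. C8-N6 is drawn as a triple bond. The other partner, `CS(=O)(=O)/[N:9]=[CH:5]/C`, has a double bond between N9 and C5. N9 carries a methanesulfonyl group; C5 carries a methyl group and a hydrogen.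

The product, `C[C@H:5]1[S:7][N:6]=[C:8](C(=O)C(F)(F)F)[N:9]1S(C)(=O)=O`, is a five-membered ring with no formal charges. Its ring runs N9, C8, N6, S7, C5 and back to N9. Two bonds form: C8-N9 and S7-C5. C8-N6 is drawn double on the right of the arrow, and N9-C5 single. C5 is bonded in the product to S7, N9, a methyl group and a hydrogen, and it is a stereocentre. N9 is bonded to C8, C5 and the sulfur of the methanesulfonyl group. S7 has N6 and C5 as its two neighbours. The trifluoroacetyl group stays on C8 and the methanesulfonyl group stays on N9 from one side of the arrow to the other.

For all that comes, unless something else is named, an energy here is an electronic energy at B3LYP-D3(BJ)/def2-SVP in the gas phase and a barrier is counted from the complex of the two partners. Also, by bond order is meant the Wiberg bond order in the IAO basis.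

How far apart are C8 and N9, and S7 and C5, near the start of the stretch in which the bonds change? 2% of the way along the stretch of the path in which the bonds change, the electronic energy at B3LYP-D3(BJ)/def2-SVP in the gas phase lies 4.4 kcal/mol above the complex of the two partners; C8-N9 measures 2.50 Å (bond order 0.06), S7-C5 measures 3.21 Å (0.05).

Where does the transition state lie? The transition state is reached at 36% of the stretch of the path in which the bonds change.

How high is it? The calculation finds a 7.8 kcal/mol barrier at B3LYP-D3(BJ)/def2-SVP in the gas phase, in electronic energy, above the complex of the two partners. Right beside it stands a 10.4 kcal/mol barrier at ωB97M-V/def2-TZVP//B3LYP-D3(BJ)/def2-SVP in the gas phase, in electronic energy, above the complex of the two partners.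

How far have the bond changes come at that transition state? Judged by how far the bond changes have come at the transition state, 24% on average (under 40% early, over 60% late), the transition state is early; the per cent of the stretch says where it lies on the way, which is another measure. The path runs in one stage.

What do C8-N9 and S7-C5 look like at the middle of the stretch? 50% of the way along the stretch of the path in which the bonds change, the electronic energy at B3LYP-D3(BJ)/def2-SVP in the gas phase lies 5.1 kcal/mol above the complex of the two partners; C8-N9 measures 1.83 Å (bond order 0.55), S7-C5 measures 2.76 Å (0.33). From the point at 50% of that stretch the energy has 36.3 kcal/mol yet to fall to the minimum at the product end of the path. The step has a reaction energy of -31.2 kcal/mol at B3LYP-D3(BJ)/def2-SVP in the gas phase, in electronic energy, between the minima at the two ends of the path.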